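`O=C1CC[N+:9](=[CH2:6])[N-:1]1.COB(OC)[C:7]#[CH:4]>>COB(OC)[C:7]1=[CH:4][N:1]2C(=O)CC[N:9]2[CH2:6]1`

`O=C1CC[N+:9](=[CH2:6])[N-:1]1.FC(F)(F)c1ccc([C:7]#[CH:4])cc1>>O=C1CC[N:9]2[CH2:6][C:7](c3ccc(C(F)(F)F)cc3)=[CH:4][N:1]12`

The two reactions shown share their class: either one, taken from left to right as drawn, is a 1,3-dipolar cycloaddition of an azomethine imine to an alkyne.

The same azomethine imine stands on the left-hand side of the dimethoxyboryl member and of the 4-(trifluoromethyl)phenyl member: a five-membered ring with a carbonyl group, in which N1 carries the negative formal charge and N9 the positive one, and in which N9 bears an exocyclic methylene end, C6, through a double bond. Beside it stands a terminal alkyne, C7 triple-bonded to C4, with a hydrogen on C4. On the right-hand side of each member stands one bicyclic molecule: the starting ring shares the N1-N9 bond with a new five-membered ring made up of N1, N9, C6, C7 and C4, and the formal charges are gone. Two bonds form, C6-C7 and N1-C4. No bond breaks as drawn; C6-N9 drops to a single bond, and C7-C4 drops to a double bond. The one group that is changed sits on C7, an atom whose bonds change: on an alkyne carbon on the left, on a carbon of the new ring on the right. In the dimethoxyboryl member, boron is bonded directly to C7 and carries two methoxy groups. In the 4-(trifluoromethyl)phenyl member, a carbon of a phenyl ring is bonded to C7, and the trifluoromethyl group stands further off, at the para position of that ring.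

Which member has the lower, that is the more negative, reaction energy is said only for differences above 1.0 kcal/mol; for both members the reaction energy is taken between the separate, relaxed molecules of the two sides, right-hand side less left-hand side; the four reaction energies are electronic energies, computed at B3LYP-D3(BJ)/def2-SVP; the four numbers rest on the structures optimised in the gas phase.

For the reaction energy in the gas phase the calculation returns -58.9 kcal/mol for the dimethoxyboryl member and -62.8 kcal/mol for the 4-(trifluoromethyl)phenyl member: a difference of 3.9 kcal/mol, and the 4-(trifluoromethyl)phenyl member lies lower.

In a conductor-like polarizable continuum model of toluene, -54.1 kcal/mol is computed as the reaction energy of the dimethoxyboryl member, -58.9 kcal/mol as that of the 4-(trifluoromethyl)phenyl member; the difference comes to 4.8 kcal/mol, and the lower value belongs to the 4-(trifluoromethyl)phenyl member.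

Run the 4-(trifluoromethyl)phenyl member's reaction forwards and the dimethoxyboryl member's backwards, on paper: the energy of that exchange is the 4-(trifluoromethyl)phenyl member's reaction energy less the dimethoxyboryl member's.

The step from the gas phase to the conductor-like model of toluene changes the reaction energy of the dimethoxyboryl member by +4.8 kcal/mol and that of the 4-(trifluoromethyl)phenyl member by +3.9 kcal/mol; the difference reads -3.9 kcal/mol in the gas phase and -4.8 kcal/mol in the conductor-like model of toluene and so changes by 0.9 kcal/mol.

Within the class (79 counted pairs from 92 reactions), one reaction energy shifts by 2.9 kcal/mol and a pair's difference by 0.4 kcal/mol (median sizes); in eight pairs out of ten the difference changes by 1.0 kcal/mol at most; ranking is possible in the gas phase for 55 pairs: in the conductor-like model of toluene the ranking comes out the same in 54, opposite in none, too close to call in 1; this pair is part of that count.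

If a further pair from the class is to be judged, take the difference in the conductor-like model of toluene to be its value in the gas phase: within 1.0 kcal/mol of that value eight times out of ten; the ranking is kept in 54 of 55 ranked pairs; the 0.4 kcal/mol of a difference compares with 2.9 kcal/mol for a reaction energy on its own: at least double; what is measured is the change of medium, not the error of the continuum model.

This pair: a change of 0.9 kcal/mol in the difference, within the 1.0 kcal/mol that covers eight pairs in ten; the 4-(trifluoromethyl)phenyl member stays the lower member, in the gas phase and in the conductor-like model of toluene.

How often such an estimate holds was counted on some computed cases of the class; for further cases it may hold less often.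

On the same geometries the more reliable ωB97M-V/def2-TZVP gives gas-phase reaction energies of -56.3 kcal/mol for the dimethoxyboryl member and -59.7 kcal/mol for the 4-(trifluoromethyl)phenyl member.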